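Looking at `CC(=O)c1ccc([C:9]([N-:8][N+:4]#[C:6]C)=[O:7])cc1>>CC(=O)c1ccc(-[c:9]2[n:8][n:4][c:6](C)[o:7]2)cc1`, which bonds have to be made, which ones change, and what sits at each of the atoms involved?

The bond to be made is C6-O7, and the bonds that change their order are N8-C9, C6-N4 and C9-O7.

The step drawn here, read from left to right, is a ring closure of an N-acyl nitrile imine to a 1,3,4-oxadiazole.

Let us read the reactant slowly, as drawn. It holds a benzene ring with two groups on opposite carbons. One is an acetyl group, which stays untouched in this step. The other is the reacting chain, attached to the benzene ring through C9. C9 carries a double bond to O7 and a single bond to N8. N8 bears a formal negative charge and is joined to N4, which bears a formal positive charge. N4 is tied to C6 by a triple bond, and C6 carries a methyl group. Walk along that chain and you meet O7, C9, N8, N4 and C6: five atoms in an open row, with O7 at one end and C6 at the other, so joining those two ends closes a ring.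

Now write the new ring with alternating bonds. C6-O7 is the new bond that closes it, C9-O7 drops to a single bond, N8-C9 rises to a double bond, and C6-N4, a triple bond in the reactant, is a double bond of the ring. The ring has five members: two carbons, two nitrogens and one oxygen. C6 now bears the methyl group and O7, C9 bears the benzene ring and O7, and the formal charges on N8 and N4 are gone.

The geometries come from B3LYP-D3(BJ)/def2-SVP; the barriers, electronic energies in the gas phase, count from the reactant at its lowest located minimum.

Between B3LYP/def2-SVP and B3LYP-D3(BJ)/def2-SVP this step's barrier moves by -0.8 kcal/mol: from 7.9 kcal/mol to 7.1 kcal/mol.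

Eight of ten of the 97 steps of its class computed alike show a move between -1.2 kcal/mol and -0.8 kcal/mol, with a median of -1.1 kcal/mol: this step lies at the upper edge of that span.

The barrier at B3LYP/def2-SVP with the class's median added came within 0.3 kcal/mol of the barrier at B3LYP-D3(BJ)/def2-SVP in eight of ten or more of these steps: allow for as much on a next step of the class.

On this step itself 7.9 kcal/mol with the median added gives 6.8 kcal/mol, 0.3 kcal/mol from the 7.1 kcal/mol at B3LYP-D3(BJ)/def2-SVP: within that allowance; without the median added the miss is 0.8 kcal/mol; this step is itself among the 97 steps counted.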